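`CCOC(=O)[C:5]1=[CH:3][CH:1]=[CH:4][C@@:8]1(C)[C:7](=O)OC>>CCOC(=O)[C:5]1=[C:8](C)[C@H:4]([C:7](=O)OC)[CH:1]=[CH:3]1`

`CO[C:7](=O)[C@@:8]1(C)[CH:4]=[CH:1][CH:3]=[C:5]1OC(C)C>>CO[C:7](=O)[C@@H:4]1[C:8](C)=[C:5](OC(C)C)[CH:3]=[CH:1]1`

The pair shown is made of two reactions of a single class: from left to right as drawn, a [1,5]-sigmatropic shift of an acyl group around a cyclopentadiene ring each time.

The one change between the two structures is the group on C5: the ethoxycarbonyl member carries an ethoxycarbonyl group there, the isopropoxy member an isopropoxy group. On the left-hand side of each reaction stands a five-membered carbon ring in which C8 is the saturated ring atom. C8 bears a methyl group and a methoxycarbonyl group, whose carbonyl carbon is C7, and the ring double bonds are C3-C5 and C4-C1. On the right-hand side, C8 has lost the methoxycarbonyl group and C4 bears it beside its hydrogen. In both members the right-hand side has the C7-C4 bond, which the left-hand side lacks, and the C7-C8 bond is gone. Within the ring, C4-C1 drops to a single bond, C1-C3 rises to a double bond, C3-C5 drops to a single bond and C8-C5 rises to a double bond. The varied group sits on C5 on both sides. That atom is itself one end of C3-C5 and of C8-C5. It stands next to C8, the atom that loses C7, and further off from C4, the atom that gains C7, with C8 lying between them.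

Lower means further towards the negative; at 1.0 kcal/mol or less apart, two reaction energies are too close to call; one definition serves both members: right-hand side less left-hand side, taken between the reactant and the product, each at its lowest located minimum; only the level changes; the reaction energies stay electronic and in the gas phase; at neither level is a structure relaxed again: reactants and products stand as optimised at B3LYP-D3(BJ)/def2-SVP.

At B3LYP/def2-SVP, -2.2 kcal/mol is computed as the reaction energy of the ethoxycarbonyl member, -0.9 kcal/mol as that of the isopropoxy member: the ethoxycarbonyl member is lower in reaction energy by 1.3 kcal/mol.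

The ethoxycarbonyl member has a reaction energy of -0.4 kcal/mol at B3LYP-D3(BJ)/def2-SVP, the isopropoxy member one of -0.2 kcal/mol; the two differ by 0.2 kcal/mol: too close to call.

The isopropoxy member's reaction energy less the ethoxycarbonyl member's equals the energy of an exchange on paper, in which the isopropoxy member's reaction runs forwards and the ethoxycarbonyl member's backwards.

From B3LYP/def2-SVP to B3LYP-D3(BJ)/def2-SVP, +1.8 kcal/mol is the shift of the ethoxycarbonyl member's reaction energy and +0.7 kcal/mol that of the isopropoxy member's; that takes the difference from +1.3 kcal/mol to +0.2 kcal/mol: a change of 1.1 kcal/mol.

From 129 reactions of this class 155 pairs were formed and counted: a reaction energy shifts by 0.9 kcal/mol in the median, a difference by 0.3 kcal/mol (sizes only); eight in ten differences change by 0.8 kcal/mol at most; a lower member is named at B3LYP/def2-SVP in 77 pairs; at B3LYP-D3(BJ)/def2-SVP that member stays lower in 66, gives way in none, and the call is too close in 11; this pair was itself counted.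

On a further pair from this class, the difference at B3LYP/def2-SVP serves as the estimate at B3LYP-D3(BJ)/def2-SVP, to within 0.8 kcal/mol eight times out of ten; in 66 of the 77 ranked pairs the lower member stays the same; one reaction energy alone shifts by 0.9 kcal/mol in the median, at least double the 0.3 kcal/mol of a difference; whether either level is right in itself, these counts do not say.

For this pair the rule is off by 1.1 kcal/mol, a miss outside the 0.8 kcal/mol that covers eight pairs in ten; the ranking that can be given at B3LYP/def2-SVP, with the ethoxycarbonyl member lower, is too close to call at B3LYP-D3(BJ)/def2-SVP.

How often such an estimate holds was counted on some computed cases of the class; for further cases it may hold less often.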